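`COC(=O)[C:2](C)=[N+:1]=[N-:3].C[C:7]#[C:6]c1ccccn1`

Every member of this series starts from the same dipole, `COC(=O)[C:2](C)=[N+:1]=[N-:3]`, whose carbon C2 bears a methyl group and a methyl ester and is bonded to the central nitrogen N1, with the terminal nitrogen N3 beyond it. As drawn, N1 carries the formal positive charge and N3 the formal negative charge. The partner in each case is an internal alkyne with a methyl group on C7 and the varied group on C6. For the 2-pyridyl member the reaction is drawn as `COC(=O)[C:2](C)=[N+:1]=[N-:3].C[C:7]#[C:6]c1ccccn1>>COC(=O)[C@@:2]1(C)[N:1]=[N:3][C:7](C)=[C:6]1c1ccccn1`. Two bonds form, C2-C6 and N3-C7, and they close a five-membered ring of C2, N1, N3, C7 and C6. C2-N1 drops to a single bond. C6-C7, a triple bond as drawn, drops to a double bond. In the drawn product the ring holds a nitrogen-nitrogen double bond and a carbon-carbon double bond, and C2 keeps its methyl group and its ester.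

What differs is the group on C6, and it sits directly on a reacting atom. Two alkynes, `C[C:7]#[C:6]c1ccccn1` and `C[C:7]#[C:6]c1ccoc1`, carry a ring there. In the 2-pyridyl group the ring nitrogen stands next to the ring carbon bonded to C6; in the 3-furyl group one carbon atom separates the ring oxygen from that ring carbon. The other two alkynes, `C[C:7]#[C:6]CC(=O)OC` and `C[C:7]#[C:6]CCC`, carry a chain that reaches C6 through a methylene carbon. In the (methoxycarbonyl)methyl group the ester carbonyl carbon sits on that methylene, and the propyl group is a plain saturated chain of three carbons. The members thus fall into a ring-bearing pair and a chain-bearing pair.

Working from the structures alone, the forecaster reasoned that the ester on C2 made the dipole electron-poor. It reasoned that the barrier would then respond mainly to how well the alkyne accepted electron density, a mistaken inference, since the more electron-poor a dipole is, the more it matters how well its partner donates. The forecaster argued that the 2-pyridyl ring would pull electron density out of the alkyne and conjugate with C6, and that this member should have the lowest barrier. The 3-furyl ring should conjugate in a similar way, but its electron-rich ring should lower the accepting orbital of the alkyne less, so this member was expected to come second. The ester of the (methoxycarbonyl)methyl group should withdraw through the methylene alone, and the forecaster judged that this small effect would still help relative to a plain alkyl chain. The propyl chain should leave the alkyne the poorest acceptor, so the highest barrier was expected there.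

Now the computed barriers. The setting, unless another is named: electronic energy, ωB97M-V/def2-TZVP//B3LYP-D3(BJ)/def2-SVP, the gas phase, with a barrier measured from the separated molecules. The blind forecast that the barriers would rise in the order the 2-pyridyl member, the 3-furyl member, the (methoxycarbonyl)methyl member and the propyl member does not hold: in rising order of the barrier in electronic energy above the separated molecules at ωB97M-V/def2-TZVP//B3LYP-D3(BJ)/def2-SVP in the gas phase: the (methoxycarbonyl)methyl member, 16.2 kcal/mol, and the 2-pyridyl member, 16.9 kcal/mol, about the same; the propyl member, 19.0 kcal/mol, and the 3-furyl member, 19.6 kcal/mol, about the same. Across the four members that amounts to a range of 3.4 kcal/mol between the lowest and the highest value of the barrier in electronic energy above the separated molecules at ωB97M-V/def2-TZVP//B3LYP-D3(BJ)/def2-SVP in the gas phase in the series. Beside that figure stands a range of 4.4 kcal/mol between the lowest and the highest value of the barrier in electronic energy above the separated molecules at B3LYP-D3(BJ)/def2-SVP in the gas phase in the series.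

What else changes from member to member along with these barriers? One place to look is the pair of new bonds at the saddle point. By bond order is meant the Wiberg bond order in the IAO basis, by charge the IAO charge, at B3LYP-D3(BJ)/def2-SVP. The transition state is early in all four members. Among the ring-bearing members, C2-C6 has covered 27% of the way to its product bond order at the transition state of the 2-pyridyl member, and N3-C7 has covered 30% of the way to its product bond order. The other ring-bearing case gives a closely parallel pair of figures: C2-C6 has covered 26% of the way to its product bond order at the transition state of the 3-furyl member, and N3-C7 has covered 30% of the way to its product bond order. For this case the calculation adds that at the transition state of the 3-furyl member, N3-C7 and C2-C6 are about equally far along. Turning to the chains, C2-C6 has covered 29% of the way to its product bond order at the transition state of the (methoxycarbonyl)methyl member, and N3-C7 has covered 28% of the way to its product bond order. The propyl chain completes the set: C2-C6 has covered 28% of the way to its product bond order at the transition state of the propyl member, and N3-C7 has covered 27% of the way to its product bond order.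

The charges on the two alkyne carbons are a second quantity to read across the members. C6 bears the varied group, and C7 bears the methyl group. The ring-bearing pair carries -0.09 e on C6 at the transition state of the 2-pyridyl member and -0.09 e on C6 at the transition state of the 3-furyl member. The chain-bearing pair carries -0.08 e on C6 at the transition state of the (methoxycarbonyl)methyl member and -0.08 e on C6 at the transition state of the propyl member. At C7 the ring-bearing pair has -0.03 e on C7 at the transition state of the 2-pyridyl member and -0.03 e on C7 at the transition state of the 3-furyl member. The chain-bearing pair has -0.04 e on C7 at the transition state of the (methoxycarbonyl)methyl member and -0.06 e on C7 at the transition state of the propyl member.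

A third quantity remains, the energy of the whole reaction. In rising order of the reaction energy in electronic energy between the separate, relaxed molecules of the two sides at ωB97M-V/def2-TZVP//B3LYP-D3(BJ)/def2-SVP in the gas phase: the 2-pyridyl member, -53.0 kcal/mol, and the (methoxycarbonyl)methyl member, -52.4 kcal/mol, about the same; the 3-furyl member, -50.9 kcal/mol, and the propyl member, -50.6 kcal/mol, about the same. Does the reaction energy go along with the barrier here? Among the four members, in every pair that differs in both, the lower barrier in electronic energy above the separated molecules at ωB97M-V/def2-TZVP//B3LYP-D3(BJ)/def2-SVP in the gas phase goes with the lower reaction energy between the separate, relaxed molecules of the two sides.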